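The bonds to be made and broken are read from the labels of `Cl[C:2]1=[CH:4][C@H:9]2CC[C@@H:6]1[C:8]2=[O:1]>>[O+:1]#[C-:8].Cl[C:2]1=[CH:6]CC[CH:9]=[CH:4]1`, and the two that break are C9-C8 and C6-C8, the links from the carbonyl carbon C8 to its two ring neighbours. As drawn, from left to right, this step is a cheletropic loss of carbon monoxide from a cyclic ketone to a diene.

The ketone, `Cl[C:2]1=[CH:4][C@H:9]2CC[C@@H:6]1[C:8]2=[O:1]`, is a bridged bicyclic skeleton of seven ring carbons. C9 and C6 are its bridgehead atoms, each bearing one hydrogen, and three bridges join them. The first is C8 alone, with O1 doubly bonded to it. The second is the pair C4 and C2, joined by a double bond. The third is a pair of methylene groups that carry no labels. C8 belongs to two five-membered rings of the ketone: one runs through C9, C4, C2 and C6, the other through C9, the two methylene groups and C6. Removing C8 leaves the six-membered ring made up of the other two bridges and the bridgeheads.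

The two bonds at C8 differ in what stands next to them. C2 bears the chlorine atom and no hydrogen, and it is bonded directly to C6. C4 bears one hydrogen and is bonded directly to C9. The chlorine atom therefore stands on a neighbour of C6, whereas the neighbour of C9 in that bridge carries hydrogen.

On the product side, C8 and O1 leave as carbon monoxide, `[C-:8]#[O+:1]`, drawn with a triple bond, a formal negative charge on C8 and a formal positive charge on O1. The remaining carbons make up the six-membered ring of `Cl[C:2]1=[CH:6]CC[CH:9]=[CH:4]1`. In this ring, C9-C4 rises to a double bond, C2-C6 rises to a double bond, and C4-C2 drops to a single bond. As drawn, no pair of atoms gains a new bond, and the changes in the ring are changes of bond order. The chlorine atom stays on C2, an inner carbon of the diene, and C9 and C6 are the two ends of that diene, each bearing one hydrogen and a methylene neighbour.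

Energies are electronic, at B3LYP-D3(BJ)/def2-SVP in the gas phase, counted from the minimum at the reactant end of the path; how far a bond has come means the share made of its change in Wiberg bond order between the path's two ends. 33.4 kcal/mol up to the saddle point, +6.3 kcal/mol from end to end of the path. The saddle point has C9-C8 at 2.11 Å (bond order 0.39) and C6-C8 at 2.09 Å (bond order 0.40). 56%: so far, on the mean, the two breaking bonds have come at the saddle point; over 333 steps of the class, computed alike, the median is 58%, and the middle eight tenths run from 56% to 60%: this step lies at the lower edge of that span, within a point of its end. Up to a reaction energy of +28.4 kcal/mol, their median, these steps make up the less uphill half, with saddle points at a median of 57%; the other half at 58%: within a point of each other: in this class the two halves do not part; this step is of the less uphill half. Three classes, computed alike and ordered by their median reaction energies, each with that median and, behind it, the median of how far the bonds have come at its saddle points: 258 steps of the kind a 1,3-dipolar cycloaddition of an azomethine ylide to an alkene: -43.0 kcal/mol, 27%; 195 steps of the kind a rearrangement of an isocyanide to a nitrile: -19.3 kcal/mol, 61%; this step's own class, 333 steps: +28.4 kcal/mol, 58%. On a next step of this step's class allow for 2 points to either side of the class's median: eight of ten or more of its steps lie within that.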